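The forecaster saw only the drawn structures, the list of bonds that change, the shape label of the transition state and the method to be used; no energy, length or bond order was available to it. The reaction is `[CH2:6]=[O+:8][O-:7].CC(=O)/[CH:9]=[CH:2]/C(F)(F)F>>CC(=O)[C@H:9]1[O:7][O:8][CH2:6][C@@H:2]1C(F)(F)F`. In naming the molecules, partner A is `[CH2:6]=[O+:8][O-:7]`, which bears C6, O7 and O8, and partner B is `CC(=O)/[CH:9]=[CH:2]/C(F)(F)F`, which bears C2 and C9. Read off the drawing, partner A is a chain of three heavy atoms, with the methylene carbon C6 at one end, the formally positive O8 in the middle and the formally negative O7 at the other end. Partner B carries an acetyl group on C9 and a trifluoromethyl group on C2, the two carbons of its double bond. Two bonds form, C6-C2 and O7-C9, so a five-membered ring with two adjacent oxygen atoms closes in the product `CC(=O)[C@H:9]1[O:7][O:8][CH2:6][C@@H:2]1C(F)(F)F`. In the drawing C6-O8 drops to a single bond, and C2-C9 drops to a single bond as well. The path treated is the exo one, with the acetyl carbonyl group s-cis to the reacting double bond beside it.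

From these structures the forecaster reasoned that both new bonds would be made in one transition state. It mistook the methylene carbon of the three-atom chain for its nucleophilic end, which in a carbonyl oxide such as this is the terminal oxygen, and it reasoned that the carbon bearing the trifluoromethyl group should be the more electrophilic end of the alkene. The carbon-carbon contact was therefore expected to be the tighter one at the saddle point, and the carbon-oxygen contact was expected to be noticeably longer. On the energy, the forecaster argued that the three-atom partner would be high in energy and that the alkene would be short of electrons, so that the addition should be easy. It reasoned further that the cost of ordering the two molecules would already be largely paid in their complex. Bonds still long and a ring still open were, in the forecaster's view, the marks of an early saddle point.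

The geometry comes first. For the carbon-carbon contact the optimised saddle point has a C6-C2 distance of 2.44 Å at the transition state; the forecast of 2.20 Å for C6-C2 came out 0.24 Å too short. The carbon-oxygen contact appears with an O7-C9 distance of 2.37 Å, and here the forecast of 2.45 Å for O7-C9 came out 0.08 Å too long, which counts as a hit. The guess that the carbon-carbon contact would be shorter than the carbon-oxygen contact did not hold. For reference, the ring once closed shows a C6-C2 distance of 1.54 Å at the product end of the path and an O7-C9 distance of 1.43 Å.

How far have the bonds changed at the saddle point? A convention is needed: by bond order is meant the Wiberg bond order in the IAO basis, by charge the IAO charge, at B3LYP-D3(BJ)/def2-SVP. Between the two new bonds, the bond order of C6-C2 at the transition state, 0.20, and that of O7-C9, 0.17, are about the same. For the other two changing bonds the calculation finds a bond order of 1.46 for C6-O8 at the transition state and a bond order of 1.66 for C2-C9. Expressed as progress, on average the two forming bonds stand at 13% of their change in bond order. On the position of the saddle point along the path, the blind forecast that the transition state would be early holds: the saddle point is early.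

The energies remain, and their convention is stated once: barriers are counted from the complex of the two partners; unless something else is named they are given in free energy (low modes after Grimme, 1 atm), in the gas phase, at ωB97M-V/def2-TZVP//B3LYP-D3(BJ)/def2-SVP. Bringing the partners into their saddle-point shapes has a price, and the electronic distortion energy of partner A at B3LYP-D3(BJ)/def2-SVP in the gas phase, 2.5 kcal/mol, and that of partner B, 1.9 kcal/mol, are about the same. Against it stands an electronic interaction energy of -17.8 kcal/mol between the two distorted partners at the transition state at B3LYP-D3(BJ)/def2-SVP in the gas phase. Ring closure is accompanied by a reaction energy of -55.5 kcal/mol in free energy (low modes after Grimme, 1 atm) between the minima at the two ends of the path at ωB97M-V/def2-TZVP//B3LYP-D3(BJ)/def2-SVP in the gas phase. The climb from the complex to the saddle point is found as a barrier in free energy (low modes after Grimme, 1 atm) above the complex of the two partners at ωB97M-V/def2-TZVP//B3LYP-D3(BJ)/def2-SVP in the gas phase that comes to 2.6 kcal/mol. The blind forecast of 12.0 kcal/mol for the barrier in free energy (low modes after Grimme, 1 atm) above the complex of the two partners at ωB97M-V/def2-TZVP//B3LYP-D3(BJ)/def2-SVP in the gas phase came out 9.4 kcal/mol too high.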